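`Fc1ccc([N:5]=[N+:8]=[N-:6])cc1.CO/[CH:4]=[CH:3]/C`

Let us put the ring of reacting atoms in the middle of the board: at the saddle point five atoms stand in it, N5, N8 and N6 from the azide and C3 and C4 from the alkene, in the step `Fc1ccc([N:5]=[N+:8]=[N-:6])cc1.CO/[CH:4]=[CH:3]/C>>CO[C@@H:4]1[N:5](c2ccc(F)cc2)[N:8]=[N:6][C@H:3]1C`. As drawn, from left to right, this step is a 1,3-dipolar cycloaddition of an azide to an alkene.

We read the structures from the left. N5 carries the fluorophenyl group, N8 stands in the middle of the chain of three nitrogens, and N6 is the free end of that chain. On the other partner, C4 carries the methoxy group and C3 carries the methyl group. Two bonds form: N5-C4 joins the nitrogen with the fluorophenyl group to the carbon with the methoxy group, and N6-C3 joins the free end of the chain to the carbon with the methyl group. C4-C3 drops to a single bond, and N5-N8 drops to a single bond as well. In the product as drawn, N8 and N6 are joined by a double bond and N5 still carries the fluorophenyl group.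

Two things are open on this board. How high does the saddle point stand above the separated molecules? And how far does that number differ from one level to another? The geometries come from B3LYP-D3(BJ)/def2-SVP: the saddle point and the minima on both sides are optimised there, and every other level we use is a single point on those structures. What follows is electronic energy at B3LYP-D3(BJ)/def2-SVP in the gas phase, with each barrier counted from the separated molecules, wherever nothing else is named.

We take the shifts ahead of the barriers themselves, one level at a time. We begin with B3LYP-D3(BJ)/def2-TZVP, where the basis set changes and the functional stays. Set against B3LYP-D3(BJ)/def2-SVP, B3LYP-D3(BJ)/def2-TZVP//B3LYP-D3(BJ)/def2-SVP raises the barrier, counted from the separated molecules, by 3.8 kcal/mol; both barriers are in electronic energy in the gas phase. Next we keep that basis set and change the functional, which brings us to M06-2X/def2-TZVP. Set against B3LYP-D3(BJ)/def2-SVP, M06-2X/def2-TZVP//B3LYP-D3(BJ)/def2-SVP raises the barrier, counted from the separated molecules, by 9.7 kcal/mol; both barriers are in electronic energy in the gas phase. Our remaining stop differs from the geometry's own level in functional and basis set both. Set against B3LYP-D3(BJ)/def2-SVP, ωB97X-D/6-311+G(d,p)//B3LYP-D3(BJ)/def2-SVP raises the barrier, counted from the separated molecules, by 5.4 kcal/mol; both barriers are in electronic energy in the gas phase.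

With the shifts on the board, we write down the barriers themselves, in that same order of levels, with the geometry's own level at the head of the column. With the saddle point and the minima on both sides kept as optimised at B3LYP-D3(BJ)/def2-SVP, the barrier in electronic energy above the separated molecules in the gas phase comes to 12.5 kcal/mol at B3LYP-D3(BJ)/def2-SVP, 16.3 kcal/mol at B3LYP-D3(BJ)/def2-TZVP, 22.2 kcal/mol at M06-2X/def2-TZVP and 17.9 kcal/mol at ωB97X-D/6-311+G(d,p).

There is one more column to fill: the energy of the whole step, from the two reactants on the left of the arrow to the product on the right. What does each level give for it? For the geometry's own level the calculation finds a -29.9 kcal/mol reaction energy between the separate, relaxed molecules of the two sides, in electronic energy at B3LYP-D3(BJ)/def2-SVP in the gas phase. Under it we write a -23.6 kcal/mol reaction energy between the separate, relaxed molecules of the two sides, in electronic energy at B3LYP-D3(BJ)/def2-TZVP//B3LYP-D3(BJ)/def2-SVP in the gas phase. The third line holds a -30.3 kcal/mol reaction energy between the separate, relaxed molecules of the two sides, in electronic energy at M06-2X/def2-TZVP//B3LYP-D3(BJ)/def2-SVP in the gas phase. The column ends with a -34.5 kcal/mol reaction energy between the separate, relaxed molecules of the two sides, in electronic energy at ωB97X-D/6-311+G(d,p)//B3LYP-D3(BJ)/def2-SVP in the gas phase.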